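Let us start with what the drawing shows. The imine `[H]/[N:2]=[CH:3]\C` has a hydrogen on N2 and a methyl group and a hydrogen on C3, and N2 and C3 share a double bond. The alkene `[CH2:7]=[C:4](C)[CH3:1]` has a central carbon, C4, doubly bonded to the methylene end C7; C4 also bears two methyl groups, and one of them is C1 with the hydrogen H1. In the product `[CH2:1]=[C:4](C)[CH2:7][CH:3](C)[NH2:2]` we find C7 attached to C3, and the former H1 sitting on N2.

So we can list the changes. C3-C7 forms. N2-H1 forms. C1-H1 breaks. C4-C7 drops to a single bond, C1-C4 rises to a double bond, and C3-N2 drops to a single bond. At the saddle point the reacting atoms N2, C3, C7, C4, C1 and H1 make a ring of six atoms.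

How high is the climb to that ring? And how much does the answer move when we keep the geometries and change only the level? We fix our convention now: barriers are counted from the separated molecules; unless something else is named they are given in electronic energy, in the gas phase, at B3LYP-D3(BJ)/def2-SVP.

We begin at the geometry's own level, where the calculation gives a barrier of 23.8 kcal/mol in electronic energy above the separated molecules at B3LYP-D3(BJ)/def2-SVP in the gas phase.

Next we keep the functional and the basis set and leave off the correction term in its name; the calculation gives a barrier of 30.4 kcal/mol in electronic energy above the separated molecules at B3LYP/def2-SVP//B3LYP-D3(BJ)/def2-SVP in the gas phase. Against our starting number, going from B3LYP-D3(BJ)/def2-SVP to B3LYP/def2-SVP//B3LYP-D3(BJ)/def2-SVP, in electronic energy in the gas phase, raises the barrier, counted from the separated molecules, by 6.6 kcal/mol.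

Then we change both functional and basis set, and the calculation gives a barrier of 30.3 kcal/mol in electronic energy above the separated molecules at M06-2X/def2-TZVP//B3LYP-D3(BJ)/def2-SVP in the gas phase. Set beside the geometry's own level, going from B3LYP-D3(BJ)/def2-SVP to M06-2X/def2-TZVP//B3LYP-D3(BJ)/def2-SVP, in electronic energy in the gas phase, raises the barrier, counted from the separated molecules, by 6.4 kcal/mol.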